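`Cc1ccc([C:3](/[CH:5]=[CH:9]\[O:4][C:2](C)=O)=[O:7])cc1`

The acetyl group, with C2 as its carbonyl carbon, sits on O4, and C3 bears the para-tolyl group and the ketone oxygen O7: `Cc1ccc([C:3](/[CH:5]=[CH:9]\[O:4][C:2](C)=O)=[O:7])cc1>>Cc1ccc(/[C:3](=[CH:5]/[CH:9]=[O:4])[O:7][C:2](C)=O)cc1`.

The step drawn here, read from left to right, is a 1,5-shift of an acyl group between the two oxygens of an enol ester of a 1,3-dicarbonyl compound.

What links the two oxygens in the reactant? A chain of three carbons does. O4 is singly bonded to C9, C9 is joined by a double bond to C5, and C5 is singly bonded to C3, the ketone carbon, which holds O7 by a double bond. C9 and C5 each bear one hydrogen. As drawn, O4 and C3 stand on the same side of the C5-C9 double bond. O4 has two single bonds, one to C2 and one to C9, so it is the ester oxygen of an enol ester.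

Which bonds are made and lost outright? Two are: O7-C2 forms and O4-C2 breaks. C2 keeps its methyl group and its carbonyl oxygen, and its link to the chain passes from one labelled oxygen to the other.

What becomes of the chain between the two oxygens? C3-C5 rises to a double bond, and C5-C9 drops to a single bond. C9-O4 rises to a double bond, and O7-C3 drops to a single bond.

What is new in the product? C9, still bearing its hydrogen, is now an aldehyde carbon with O4 as its carbonyl oxygen. C3 keeps the para-tolyl group and is now the enol carbon of the ester, with O7 and C9 drawn on the same side of the C3-C5 double bond.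

Geometries from B3LYP-D3(BJ)/def2-SVP; on them electronic energies in the gas phase, barriers from the reactant at its lowest located minimum.

13.0 kcal/mol at B3LYP-D3(BJ)/def2-SVP, 13.7 kcal/mol at B3LYP-D3(BJ)/def2-TZVP: this step's barrier moves by +0.7 kcal/mol between the two.

Over 160 steps of the class, computed alike, that change has a median of -0.1 kcal/mol; its middle eight tenths run from -0.5 kcal/mol to +0.7 kcal/mol: this step lies at the upper edge of that span.

Between B3LYP-D3(BJ)/def2-SVP and B3LYP-D3(BJ)/def2-TZVP the class's median move is small, -0.1 kcal/mol: on a next step of this class computed alike it is the allowance that counts: 0.8 kcal/mol around the barrier at B3LYP-D3(BJ)/def2-SVP with the median added, as in eight of ten or more of these steps.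

This step's own sum, 12.9 kcal/mol, misses its barrier at B3LYP-D3(BJ)/def2-TZVP by 0.8 kcal/mol: within the allowance.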